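A ring that must act as a diene: that was the forecaster's first thought on seeing the structures. I start there too, but I fix the names before anything else. Partner A is `Br[c:4]1[cH:9][cH:3][cH:2]o1`, which bears C2, C3, C4 and C9, and partner B is `C/[CH:1]=[CH:5]/C#N`, which bears C1 and C5. I read the drawing. Partner A is a five-membered ring with one oxygen, and C4 carries the bromine. Partner B has a methyl group on C1 and a cyano group on C5. C4-C1 forms. C2-C5 forms. The oxygen ends up as a bridge across the new ring. The path I follow is the exo one, and the reacting atoms make a ring of six at the saddle point.

Now the reasoning from the structures alone. The forecaster reasoned that the ring of partner A would be a reluctant diene, and it reasoned that the climb should exceed that of an open-chain diene. It thought the cyano group would help by bringing down the empty orbital of the alkene. It thought the methyl group would push electron density back. The bromine was expected to pull density away from C4 and to get in the way where C4 meets the methyl-bearing carbon. From these effects the forecaster guessed its barrier.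

Then the two new bonds. The forecaster argued that the cyano group should favour bonding at C5 (a mistake, as such a group favours bonding at the far carbon, C1), while it judged C1 to be the more electrophilic end in orbital terms. On its mistaken premise about C5, it expected these two pulls to oppose each other. It expected the two lengths to come out close, with C2-C5 the shorter one. The forecaster thought those two atoms would be the easier pair to bring into contact. With both bonds still long, it expected a saddle point midway between the two sides.

I commit to that and go to the geometry. I take the bromine end before anything else. The optimised saddle point has C4-C1 at 2.01 Å at the transition state. The forecast of 2.32 Å for C4-C1 came out 0.31 Å too long. I move to the other end of the diene, where I find C2-C5 at 2.25 Å. On this second distance, the forecast of 2.22 Å for C2-C5 came out 0.03 Å too short, which counts as a hit. But the guess that C2-C5 would be the shorter of the two bonds did not hold.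

How far along are the bonds? I need a definition for that: by bond order is meant the Wiberg bond order in the IAO basis, by charge the IAO charge, at B3LYP-D3(BJ)/def2-SVP. With it in hand, C4-C1 has made 52% of its change in bond order at the transition state, and C2-C5 has made 39% of its change in bond order. On average the two forming bonds stand at 45% of their change in bond order. As for where the saddle point lies, the blind forecast that the transition state would be central holds: the saddle point is central.

One question is left, the height. A convention is due: the level is ωB97M-V/def2-TZVP//B3LYP-D3(BJ)/def2-SVP in the gas phase and the energies are given in electronic energy with zero-point energy, unless something else is named; a barrier is counted from the separated molecules. The calculation gives a 22.0 kcal/mol barrier in electronic energy with zero-point energy above the separated molecules at ωB97M-V/def2-TZVP//B3LYP-D3(BJ)/def2-SVP in the gas phase. The blind forecast of 24.0 kcal/mol for the barrier in electronic energy with zero-point energy above the separated molecules at ωB97M-V/def2-TZVP//B3LYP-D3(BJ)/def2-SVP in the gas phase came out 2.0 kcal/mol too high, which counts as a hit.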